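In `C[S@@:2](=[O:5])[C:6](C)(CC#N)[CH3:1]>>C[S:2][OH:5].C[C:6](CC#N)=[CH2:1]`, what happens, how high is the barrier, and what does the transition state look like?

The forecaster pictured a single cyclic rearrangement of electron pairs through S2, O5, H1, C1 and C6. As drawn, from left to right, this step is a sulfoxide syn elimination.

Let me read the drawing with you before we go on. S2 carries a methyl group, the oxygen O5 and the carbon C6. C6 in turn carries C1, a second methyl group and a methylene bearing the cyano group, and it has no hydrogen of its own. H1 is one of the hydrogens of C1, which is a methyl carbon. Going across the arrow, H1-O5 forms, H1-C1 breaks, C6-S2 breaks, S2-O5 drops to a single bond and C1-C6 rises to a double bond.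

Now to the barrier, as it looks from the structures alone. The forecaster expected the fully substituted C6 to weaken C6-S2 and to lower the barrier. The forecaster reasoned that the unactivated methyl group would give H1 no acidifying help. The forecaster thought the cyano group would act as a mild inductive withdrawer and would slightly stiffen C6-S2. It judged that these points would balance each other, and it inferred a barrier from that balance.

For the geometry, the forecaster expected C6-S2 to be stretched at the transition state. It expected H1-O5 to be still longer than a finished bond. The forecaster reasoned that both coordinates would lie around the midpoint, and it concluded that the transition state would be central.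

Let us now go to the calculation, one question at a time, and take the carbon-sulfur bond to begin with. The optimised reactant has C6-S2 measuring 1.91 Å at the reactant end of the path. Next comes C6-S2 measuring 2.48 Å at the transition state. The forecast of 2.25 Å for C6-S2 turned out 0.23 Å too short.

You will want the hydrogen now. Its link to the methyl carbon starts out as H1-C1 measuring 1.10 Å at the reactant end of the path. Next come H1-C1 measuring 1.32 Å at the transition state and, on the oxygen side, H1-O5 measuring 1.29 Å. The forecast of 1.30 Å for H1-O5 turned out 0.01 Å too long, which counts as a hit. Look at the finished bond too: the calculation ends with H1-O5 measuring 0.98 Å at the product end of the path. Back at the transition state, the four atoms H1, C1, C6 and S2 give an angle H1-C1-C6-S2 of -6° at the transition state.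

To say how far each bond has come, we need a common scale. Charges are IAO charges and bond orders are Wiberg bond orders in the IAO basis, at B3LYP-D3(BJ)/def2-SVP. On that scale the calculation has an H1-O5 bond order of 0.40 at the transition state, an H1-C1 bond order of 0.49 and a C6-S2 bond order of 0.37. The bond between the two carbons appears with a C1-C6 bond order of 1.34. Put two of the breaking bonds side by side and the bond order of H1-C1 at the transition state, 0.49, is larger than that of C6-S2, 0.37.

How far has each bond come from where it began? H1-O5 has covered 48% of the way to its product bond order at the transition state, H1-C1 has covered 50% of the way to its product bond order, and C6-S2 has covered 54% of the way to its product bond order. On average the three forming and breaking bonds stand at 51% of their change in bond order. The blind forecast that the transition state would be central holds: the transition state is central. The path has a single stage, and along the path H1-C1 and H1-O5 change together.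

You can also watch the charges on the sulfur and the oxygen. For these two atoms the path opens with S2 with a charge of 1.02 e at the reactant end of the path and O5 with a charge of -0.87 e. Then come S2 with a charge of 0.62 e at the transition state and O5 with a charge of -0.69 e.

That leaves the energies you asked about. Unless the sentence names something else, read every energy as free energy (low modes after Grimme, 1 atm) at M06-2X/def2-TZVP on geometries from B3LYP-D3(BJ)/def2-SVP in the gas phase and every barrier as measured from the reactant at its lowest located minimum. For the whole step the calculation arrives at a reaction energy that comes to 1.4 kcal/mol in free energy (low modes after Grimme, 1 atm) between the separate, relaxed molecules of the two sides at M06-2X/def2-TZVP//B3LYP-D3(BJ)/def2-SVP in the gas phase.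

The barrier is the last question. Level after level on the same structures (the saddle point and the minima on both sides, from B3LYP-D3(BJ)/def2-SVP), the barrier in free energy (low modes after Grimme, 1 atm) above the reactant at its lowest located minimum in the gas phase reads 18.5 kcal/mol at B3LYP-D3(BJ)/def2-SVP, 22.6 kcal/mol at B3LYP-D3(BJ)/6-31G(d), 25.0 kcal/mol at B3LYP-D3(BJ)/def2-TZVP, 26.7 kcal/mol at M06-2X/6-31G(d) and 29.5 kcal/mol at M06-2X/def2-TZVP. The blind forecast of 29.0 kcal/mol for the barrier in free energy (low modes after Grimme, 1 atm) above the reactant at its lowest located minimum at M06-2X/def2-TZVP//B3LYP-D3(BJ)/def2-SVP in the gas phase turned out 0.5 kcal/mol too low, which counts as a hit.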